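`COC(=O)OC[C:2](C)=[O+:9][BH3-:5]`

Around the reacting atoms the drawing has a methyl group and a carbonate-bearing methylene group on C2, and three hydrogens on B5: `COC(=O)OC[C:2](C)=[O+:9][BH3-:5]>>COC(=O)OC[C@H:2](C)[O:9][BH2:5]`. As drawn, from left to right, this step is a hydride shift from boron to carbon in the Lewis adduct of a borane and a carbonyl compound. The left-hand molecule is a ketone whose carbonyl oxygen, O9, is bound to boron. C2 is the carbonyl carbon, drawn double-bonded to O9, and it has three neighbours: O9, the methyl carbon and the methylene carbon. That methylene carries an oxygen, which links it to a second carbonyl carbon bearing a methoxy group, making a methyl carbonate. O9 has a formal plus charge and B5 a formal minus charge. H5 is one of the three hydrogens on B5. The right-hand molecule has no formal charges. The H5-C2 bond is new, and the B5-H5 bond is gone. C2-O9 drops to a single bond. C2 now has four different partners, the former H5, O9, the methyl group and the methylene group, and it is a stereocentre, drawn with one definite configuration. O9 is joined by single bonds to C2 and B5, and B5 bears two hydrogens. The energies are electronic, in the gas phase; both levels are run on one set of geometries, from B3LYP-D3(BJ)/def2-SVP; each reaction energy is taken between the reactant and the product, each at its lowest located minimum. This step's reaction energy reads -37.1 kcal/mol at M06-2X/def2-TZVP and -34.9 kcal/mol at ωB97M-V/def2-TZVP; that is a shift of +2.2 kcal/mol. Within the class, over 253 counted steps, the same change of level shifts the reaction energy by +2.2 kcal/mol in the median, by +1.8 kcal/mol to +2.6 kcal/mol in eight of ten; among those counted, this step lies inside that span. With a further step of this class in hand, its reaction energy at M06-2X/def2-TZVP plus 2.2 kcal/mol stands for the one at ωB97M-V/def2-TZVP, allowing 0.4 kcal/mol, that span's farthest reach from its median; the margin is on the shift between the two levels alone, not on how accurate either level is. Worked on this step, -37.1 kcal/mol plus 2.2 kcal/mol makes -34.9 kcal/mol: the value at ωB97M-V/def2-TZVP, to the tenth.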